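Note to self, start from the drawing and the groups at the reacting atoms: `CC(C)[N:7]=[N+:2]=[N-:5].C[C:9]#[C:1]c1ncco1>>CC(C)[n:7]1[n:2][n:5][c:1](-c2ncco2)[c:9]1C`. The step drawn here, read from left to right, is a 1,3-dipolar cycloaddition of an azide to an alkyne.

The azide `CC(C)[N:7]=[N+:2]=[N-:5]` carries an isopropyl group on N7, attached through a carbon with two methyl groups and one hydrogen. Its chain of N7, N2 and N5 is drawn with the double bonds N7-N2 and N2-N5, a formal positive charge on N2 and a formal negative charge on N5. The alkyne `C[C:9]#[C:1]c1ncco1` has a methyl group on C9. On C1 it has a five-membered oxazole ring, joined through the ring carbon that stands between the ring oxygen and the ring nitrogen. Two bonds form: N7-C9, at the methyl-bearing alkyne carbon, and N5-C1, at the oxazole-bearing one. New in the product `C[c:9]1[c:1](-c2ncco2)[n:5][n:2][n:7]1C(C)C` is a triazole ring, with the isopropyl group on N7, the methyl group on C9 and the oxazole ring on C1, and the C9-C1 triple bond of the alkyne is now a ring bond.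

Geometries from B3LYP-D3(BJ)/def2-SVP; on them electronic energies in the gas phase, barriers from the complex of the two partners. +1.5 kcal/mol: by so much this step's barrier moves from B3LYP-D3(BJ)/def2-SVP, 21.5 kcal/mol, to B3LYP-D3(BJ)/def2-TZVP, 23.0 kcal/mol. Among the 34 steps of its class computed alike the median move is +2.0 kcal/mol; between +1.6 kcal/mol and +2.3 kcal/mol lie eight of ten: this step lies under the lower end of that span. For a next step of this class computed alike, add the class's median to its barrier at B3LYP-D3(BJ)/def2-SVP and allow 0.4 kcal/mol either way for the barrier at B3LYP-D3(BJ)/def2-TZVP: eight of ten or more of the counted steps lay inside. Taken as it is, this step's barrier at B3LYP-D3(BJ)/def2-SVP misses the one at B3LYP-D3(BJ)/def2-TZVP by 1.5 kcal/mol; once the median is added the distance is 0.5 kcal/mol (the sum: 23.5 kcal/mol): outside the allowance. This step is itself among the 34 steps counted.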